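Which bonds change when this iridium complex meets the ketone? Look at the step: `Brc1ccc2c(c1)[C:2](=[O:3])C[C@@H](c1cccnc1)O2.[IrH+:1]<-1<-2<-3<-4<-5([N:4](CC[NH2:5]5)S(C)(=O)=O)<-[cH]5[cH-]1[cH]4[cH]2[cH]35>>Brc1ccc2c(c1)[C@@H:2]([OH:3])C[C@@H](c1cccnc1)O2.[Ir+:1]1<-2<-3<-4<-5(<-[cH]6[cH]2[cH]3[cH-]4[cH]56)[NH:5]CC[N:4]1S(C)(=O)=O`. By the drawing, C2-H1 and O3-H5 form while Ir1-H1 and N5-H5 break. What happens here is the reduction of a carbonyl group by an iridium hydride and the amine bound beside it. The ligands of Ir1 at the start include cyclopentadienyl and a mesylated ethylenediamine. Ir1 holds H1 directly, N5 carries H5, and both N4 and N5 are bonded to Ir1, with a chain of carbons joining them. OrbMol v2 (a neural network potential) yielded the structures and energies. The partner is a ketone: C2-O3 sits in a ring fused to a benzene ring that bears bromine, and a pyridine ring is bonded to the carbon that carries the ring oxygen. The whole is neutral, as the charges drawn on the metal and on its ring cancel. This is one step of the cycle, from a complex taken as formed. At the start and at the end the two drawn molecules lie together as a single complex.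

The forecaster was given the drawing, the kind of step, the method and a note on the starting form, but no number. The forecaster took the start for a hydrogen-bonded encounter complex, with O3 already accepting from the acidic H5 on N5, and counted the barrier from a bound minimum that still had to pay for moving H1 off iridium. It judged the sulfonyl group on N4 double-edged: withdrawing electrons made the metal less hydridic, yet the same pull acidified H5. Bare cyclopentadienyl seemed a weaker donor than a permethylated ring, which left the hydride somewhat less willing to leave, and the carbonyl at C2 seemed a poor acceptor, with the ring oxygen donating through the aromatic ring and the bromine only slightly offsetting this. It expected contact between the aromatic ring and the cyclopentadienyl ring to add some extra stabilisation at the saddle point. The forecaster pictured a concerted but asynchronous path, with the hydride moving first and the proton following at little extra cost, H5 sitting between N5 and O3 late. It judged the step mildly uphill, as the products lost carbonyl conjugation and left an unsaturated amido metal, only partly rescued by donation from the nitrogen and by the alcohol hydrogen-bonding to N5. It reasoned that an uphill step implied a somewhat late saddle point, with H1 well on its way to C2.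

What did the calculation find? In the arrangement computed, the aromatic ring on C2 faces the ring ligand of Ir1. OrbMol v2 aims to copy ωB97M-V/def2-TZVPD, and a small network taught at this level on like steps corrected its electronic energies. Zero-point energy is left out of the electronic energies, and a hydrogen moves in this step. Values are gas-phase electronic energy, measured from the starting form. The step takes a climb of 25.8 kcal/mol to the saddle point. The barrier is counted from a single conformer and arrangement of the partners, and a lower one is not ruled out. The guess of 11.0 kcal/mol for the barrier ended up 14.8 kcal/mol too low. The second minimum sits 8.3 kcal/mol above the first, which leaves a return barrier of 17.5 kcal/mol. The forecast of 5.0 kcal/mol for the end minus the start turned out 3.3 kcal/mol too low.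

Where do the hydrogens sit on the way over? At the saddle point the hydride lies nearer to carbon than to the metal but still bridges both, and the proton is on the move. Ir1-H1 passes from 1.59 Å in the starting form to 1.98 Å at the top of the barrier, and the angle Ir1-H1-C2 is 152° at the top of the barrier. For Ir1-H1 in the transition state the forecast stood at 1.75 Å, 0.23 Å too short. At the top of the barrier C2-H1 is 1.21 Å, in the final form 1.10 Å. For C2-H1 at the saddle point the guess was 1.50 Å, 0.29 Å too long. N5-H5 is 1.02 Å in the starting form and 1.14 Å at the top of the barrier, and the angle N5-H5-O3 measures 166° at the top of the barrier. No length is given for O3-H5 at the saddle, where the method is less sure. O3-H5 is 0.98 Å in the final form.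

And the heavier atoms that stay bonded from start to end? O3-C2 passes from 1.22 Å through 1.33 Å at the top of the barrier to 1.41 Å. Ir1-N5 is 2.14 Å in the starting form, 2.10 Å at the top of the barrier and 1.96 Å in the final form, and Ir1-N4 goes from 2.09 Å in the starting form to 2.03 Å at the top of the barrier and to 2.00 Å in the final form.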